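How far along its path does the saddle point of this step lie, and does the step go with the others of its class?

Start with the ring of atoms in which the bonds change, and with the reaction as drawn that holds it: `[CH:1]#[N+:4][O-:6].C/[CH:3]=[N:7]/c1ccccc1>>C[C@@H:3]1[O:6][N:4]=[CH:1][N:7]1c1ccccc1`.

As drawn, from left to right, this step is a 1,3-dipolar cycloaddition of a nitrile oxide to an imine.

At the saddle point, the reacting atoms C1, N4, O6, C3 and N7 make up a ring of five. Now take the molecules one at a time and see what each brings to that ring.

The nitrile oxide `[CH:1]#[N+:4][O-:6]` is a short chain of three heavy atoms. C1 stands at one end and carries a hydrogen as its single substituent. C1 is joined to N4 by a triple bond, and N4 is joined to O6 by a single bond. N4 bears a formal positive charge and O6 a formal negative charge.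

The imine `C/[CH:3]=[N:7]/c1ccccc1` brings the other two atoms of the ring, joined by the double bond N7-C3. C3 carries a methyl group and a hydrogen. N7 carries a phenyl group. Those are all the groups on the reacting atoms: a hydrogen on C1, a methyl group and a hydrogen on C3, a phenyl group on N7, and nothing beyond the ring bonds on N4 and O6.

Now read across to the product, `C[C@@H:3]1[O:6][N:4]=[CH:1][N:7]1c1ccccc1`. Two bonds form: C1-N7 joins the carbon end of the nitrile oxide to the nitrogen of the imine, and O6-C3 joins its oxygen end to the carbon of the imine. No bond breaks as drawn. C1-N4 drops to a double bond, and N7-C3 drops to a single bond. N4-O6 is drawn as a single bond on both sides. The formal charges of the nitrile oxide are gone from the drawing of the product.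

Walk around the product and each atom has its place. O6 stands between N4 and C3, and C1, still with its hydrogen, stands between N4 and N7. N7, with its phenyl group, stands between C1 and C3. C3 now carries O6, N7, the methyl group and the hydrogen, and it is drawn with a defined configuration.

A bond's progress is the share made of its change in Wiberg bond order from end to end of the path; the energies, electronic, in the gas phase, at B3LYP-D3(BJ)/def2-SVP, count from the complex of the two partners. The barrier comes to 15.2 kcal/mol, the reaction energy to -33.8 kcal/mol. At the saddle point C1-N7 measures 1.99 Å (bond order 0.36) and O6-C3 measures 2.50 Å (bond order 0.16). The 35 steps of its class, computed alike, have a median of 24% for how far the two forming bonds have come at the saddle point, and eight of ten lie between 20% and 27%; here it is 24% on the mean: this step lies inside that span. Of these steps the half with a reaction energy of -33.2 kcal/mol or under has its saddle points at a median of 23%, the other half at 25%: in this class the bonds have come less far at the saddle points of the more downhill steps; this step is of the more downhill half. Beside two other classes computed alike, from the most downhill on, each with its median reaction energy and the median of how far the bonds have come at its saddle points: a Curtius rearrangement, 222 steps: -47.6 kcal/mol, 34%; this step's class, 35 steps: -33.2 kcal/mol, 24%; a Diels-Alder reaction of an azine with an alkene, 221 steps: -6.9 kcal/mol, 42%. Within 4 points of the median of this step's class: there lie eight of ten or more of its steps, and so much a next step of the class has to allow for; less far the more downhill that next step is. At the more reliable ωB97M-V/def2-TZVP the median reaction energy for the Curtius rearrangement would be about -56 kcal/mol in place of -47.6 kcal/mol. At ωB97M-V/def2-TZVP the median reaction energy for the Diels-Alder reaction of an azine with an alkene would be about -13 kcal/mol in place of -6.9 kcal/mol.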